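`N[C:2](=O)[O:3]O.C[CH:5]=[CH2:8]`

Look at what the two reactions share before you look at what separates them. In both, propene `[CH2:8]=[CH:5]C` meets a carbamoyl compound, and the same atoms do the work. C8-C2 forms, C5-O3 forms, C2-O3 breaks, and C5-C8 drops to a single bond. The reacting atoms form a ring of four atoms at the transition state, and the product side is one molecule. Here is one of the two, written out with its labels: `N[C:2](=O)[O:3]O.C[CH:5]=[CH2:8]>>C[C@H:5]([O:3]O)[CH2:8][C:2](N)=O`.

What is changed? Only the group on O3. In `N[C:2](=O)[O:3]O` it is a hydroxy group, in `N[O:3][C:2](N)=O` an amino group. Where does that group sit? Directly on O3, an atom that gives up its bond to C2 and takes on a bond to C5. That leaves you with questions. What does the swap do to the barrier? What does it do to the two bonds of O3 at the saddle point? And what does it do to the reaction energy?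

A word on conventions comes before any energy: barriers are counted from the separate reactants, each as the data set optimised it on its own; unless something else is named they are given in electronic energy, in the gas phase, at B3LYP-D3/TZVP. The energies are the RGD1 data set's own, at B3LYP-D3/TZVP; the set assigned each saddle point to its reaction with a trained classifier and reports no path followed from any of them at a DFT level; bond orders and charges are ours, at B3LYP-D3(BJ)/def2-SVP on the data set's geometries.

Now the barrier: going from the amino member to the hydroxy member lowers the barrier in electronic energy at B3LYP-D3/TZVP in the gas phase (above the separate reactants, each as the data set optimised it on its own) by 2.0 kcal/mol, from 51.1 kcal/mol to 49.1 kcal/mol.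

Turn to the saddle points, and ask about the bonds of O3, the atom that carries the varied group. For the hydroxy member, C5-O3 at the transition state of the hydroxy member, 1.99 Å, is longer than C2-O3, 1.66 Å. For the amino member, C5-O3 at the transition state of the amino member, 2.02 Å, is longer than C2-O3, 1.67 Å.

How far has each bond changed? For that you need to know what is being counted: the bond orders are of Wiberg's kind, in the IAO basis, at B3LYP-D3(BJ)/def2-SVP on the data set's geometries. With that in hand, the two members are about the same in the C8-C2 distance, the C2-O3 distance, the share of its change in bond order that C8-C2 has made, the share of its change in bond order that C5-O3 has made and the share of its change in bond order that C2-O3 has made, all at the transition state. On the position of the saddle point between the two sides, the transition state is central in both members.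

And the product side? The group on O3 is retained in both products, `C[C@@H](CC(N)=O)OO` and `C[C@@H](CC(N)=O)ON`, and the reaction energy in electronic energy at B3LYP-D3/TZVP in the gas phase (between the molecules of the two sides, each as the data set optimised it on its own) for the amino member, -12.2 kcal/mol, is higher than that for the hydroxy member, -17.1 kcal/mol.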